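How high is the barrier to turning the dichlorophenyl ring about its bond to the isoxazole ring in this molecule?

`CC(C)[c:6]1o[n:10][c:12](-[c:5]2[c:1]([Cl:7])ccc[c:8]2[Cl:4])[c:2]1[CH2:3][O:11]c1ccc(N(C)C(=O)c2cccc(C(=O)O)c2)c(Cl)c1`

The moving part is C5-C12, the single bond that joins the six-membered carbon ring to the five-membered ring of oxygen and nitrogen. On the far side of the isoxazole, C6 carries an isopropyl group. The arm on C3 runs through the ether oxygen O11 to a chlorinated benzene ring, which carries an amide and, at its end, a benzoic acid. No bond forms or breaks: this is a turn about the single bond between two aromatic rings, through the point where they lie in one plane. One ring bears like groups on both sides of the axis, so the other way through the plane brings the same kinds of group together. Of the four atoms beside the axis, C8 bears a chlorine, C1 bears a chlorine, C2 bears a methylene carbon and N10 is bare. Going through the plane brings C8 past N10 and C1 past C2.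

The forecast began with the flat form and its two contacts. It took Cl4 facing N10 as moderately bad, for although the nitrogen has no hydrogen, the chlorine and the lone pair repel each other, and it took Cl7 driven into the methylene C3 and its hydrogens as the severe clash. With both contacts arising together, it reasoned, C5-C12 must stretch, the exocyclic angles must splay and both substituents must bend out of plane. The wide exterior angles of the five-membered ring fan C3 and N10 away from the chlorines, which placed the barrier below that of a comparable six-membered biaryl with an extra ortho group. Conjugation in the flat form was judged to offset only a little of the strain, while a rotating methylene arm could let one hydrogen straddle the contact and relieve some more. For the start it pictured the rings almost at right angles, the ortho chlorines leaving almost no reward for partial conjugation, with a slight tilt arising from the asymmetry between N10 and C2 and from the contact of the ether arm with the chlorines.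

Barriers are gas-phase electronic energies above the starting form; a free energy is named as such. OrbMol v2, a neural network potential taught on ωB97M-V/def2-TZVPD results, gave the structures and energies; only one starting conformer was followed. The calculation gives a barrier of 20.5 kcal/mol in electronic energy and a barrier of 22.0 kcal/mol in free energy (298 K, Grimme's low modes). The guess for the barrier, 17.0 kcal/mol, lay 3.5 kcal/mol too low. Start and end differ by 0.5 kcal/mol in electronic energy and count as level. In free energy the end lies at 0.1 kcal/mol against the start. The angle between the two ring planes is about 85° at the outset, 3° at the top and about 75° at the finish. For the twist at the start the guess was 80°, about 5° too narrow. The torsion angle C8-C5-C12-C2 measures 179° at the top. Each edge of the pair of rings carries its own contact. The nearest approach on that side is Cl4···N10 at 2.71 Å. Cl7···H3 closes to 2.41 Å at the top. At the top C5-C12 comes to 1.51 Å; it is 1.48 Å at the outset and 1.48 Å at the finish. At the top the angle C1-C5-C12 comes to 125°; it is 122° at the outset and 121° at the finish. At the top the torsion angle C6-C2-C3-O11 comes to 102°. The group joined through C2-C3 turns along with it.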